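Look first at the drawing: `O=C[C:2]#[N+:7][S-:9].CC[C:4]#[C:6]C(=O)OC>>CC[c:4]1[s:9][n:7][c:2](C=O)[c:6]1C(=O)OC`. C2 carries a formyl group and is bonded to N7, which has the formal positive charge. S9 stands at the end of that chain with the formal negative charge. On the alkyne, an ethyl group sits on C4 and a methyl ester group on C6. Two bonds form: C2-C6 and S9-C4. The product is a five-membered ring.

The step drawn here, read from left to right, is a 1,3-dipolar cycloaddition of a nitrile sulfide to an alkyne.

What barrier would you guess from these structures alone? The forecaster reasoned that both partners were electron-poor, so the orbital match should be weaker than for an ideal pair. It thought an internal alkyne should react more slowly than a terminal one. The forecaster expected the dipole to bend easily, which should keep the distortion cost modest.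

And the energy of the whole step? The forecaster reasoned that a nitrile sulfide is a high-energy, weakly bound dipole. It expected the alkyne to trade a pi bond for two new bonds. The product ring and its conjugated groups should add stabilization, while the new carbon-sulfur bond should be relatively weak. The forecaster concluded that the step should run downhill.

Now you can test this. Energies are given in electronic energy at ωB97M-V/def2-TZVP//B3LYP-D3(BJ)/def2-SVP in the gas phase, unless something else is named, and a barrier is counted from the separated molecules.

How high is the saddle point? The calculation finds a barrier of 6.8 kcal/mol in electronic energy above the separated molecules at ωB97M-V/def2-TZVP//B3LYP-D3(BJ)/def2-SVP in the gas phase. Concerning the height of the climb, the blind forecast of 15.0 kcal/mol for the barrier in electronic energy above the separated molecules at ωB97M-V/def2-TZVP//B3LYP-D3(BJ)/def2-SVP in the gas phase came out 8.2 kcal/mol too high.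

But which energy do you mean by the barrier? With zero-point energy included, you reach a barrier of 7.5 kcal/mol in electronic energy with zero-point energy above the separated molecules at ωB97M-V/def2-TZVP//B3LYP-D3(BJ)/def2-SVP in the gas phase. Enthalpy brings a barrier of 7.1 kcal/mol in enthalpy above the separated molecules at ωB97M-V/def2-TZVP//B3LYP-D3(BJ)/def2-SVP in the gas phase.

The free energy of activation is the difference in free energy between the saddle point and the starting point of the count.

In the harmonic treatment, you meet a barrier of 20.9 kcal/mol in free energy (harmonic, 1 atm) above the separated molecules at ωB97M-V/def2-TZVP//B3LYP-D3(BJ)/def2-SVP in the gas phase. With the low modes after Grimme, the value is a barrier of 21.1 kcal/mol in free energy (low modes after Grimme, 1 atm) above the separated molecules at ωB97M-V/def2-TZVP//B3LYP-D3(BJ)/def2-SVP in the gas phase. Now change the standard state, and the harmonic treatment has a barrier of 19.0 kcal/mol in free energy (harmonic, 1 M) above the separated molecules at ωB97M-V/def2-TZVP//B3LYP-D3(BJ)/def2-SVP in the gas phase. The low modes after Grimme give a barrier of 19.2 kcal/mol in free energy (low modes after Grimme, 1 M) above the separated molecules at ωB97M-V/def2-TZVP//B3LYP-D3(BJ)/def2-SVP in the gas phase for that standard state.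

Where does your count begin? So far it has begun at the separated molecules. The two partners also form a complex, and that minimum is a starting point of its own. From there, the calculation has a barrier of 12.1 kcal/mol in electronic energy above the complex of the two partners at ωB97M-V/def2-TZVP//B3LYP-D3(BJ)/def2-SVP in the gas phase. The free-energy count from that complex shows a barrier of 13.5 kcal/mol in free energy (low modes after Grimme, 1 atm) above the complex of the two partners at ωB97M-V/def2-TZVP//B3LYP-D3(BJ)/def2-SVP in the gas phase.

Where does the step lead? The two sides show a reaction energy in electronic energy between the separate, relaxed molecules of the two sides at ωB97M-V/def2-TZVP//B3LYP-D3(BJ)/def2-SVP in the gas phase that comes to -95.2 kcal/mol.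

The blind forecast of -62.0 kcal/mol for the reaction energy in electronic energy between the separate, relaxed molecules of the two sides at ωB97M-V/def2-TZVP//B3LYP-D3(BJ)/def2-SVP in the gas phase came out 33.2 kcal/mol too high.

The path has a reaction energy in electronic energy between the minima at the two ends of the path at ωB97M-V/def2-TZVP//B3LYP-D3(BJ)/def2-SVP in the gas phase that comes to -89.5 kcal/mol.

You also get a reaction energy in electronic energy between the minima at the two ends of the path at B3LYP-D3(BJ)/def2-SVP in the gas phase that comes to -78.2 kcal/mol.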